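Read the open chain `C/[N:7]=[C:8](C)/[CH:3]=[CH:1]\O` from one end to the other. N7 carries a methyl group and is double-bonded to C8, which carries a methyl group of its own. C8 is joined by a single bond to C3, a carbon with one hydrogen, and C3 is double-bonded to C1, the carbon that bears the hydroxyl group. The chain therefore has nitrogen at one end and the hydroxyl-bearing carbon at the other, with two carbons between them.

In the product `C[N:7]1[C@H:1](O)[CH:3]=[C:8]1C` these two ends are joined. The C1-N7 bond forms, and the molecule as drawn is now a ring of four atoms. The other bonds of the chain change place with it: C1-C3 drops to a single bond, C8-C3 rises to a double bond, and C8-N7 drops to a single bond. C1 ends up as a carbon with four different neighbours, still holding its hydroxyl group, and N7 keeps its methyl group inside the ring. At the saddle point the reacting atoms form a ring of four atoms.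

The saddle point and the minima on both sides of it were optimised at B3LYP-D3(BJ)/def2-SVP, and every other level named below is a single point on those geometries. How high is the climb to this ring closure? What does each of the other levels make of it? And what does the product cost against the open chain?

A word on bookkeeping before any energy: barriers are counted from the minimum at the reactant end of the path; unless something else is named they are given in electronic energy, in the gas phase, at B3LYP-D3(BJ)/def2-SVP. For the climb itself, on the geometries optimised at B3LYP-D3(BJ)/def2-SVP, the saddle point's and those of the minima on both sides, the barrier in electronic energy above the minimum at the reactant end of the path in the gas phase comes to 42.8 kcal/mol at B3LYP-D3(BJ)/def2-SVP, 43.4 kcal/mol at B3LYP/def2-SVP, 45.6 kcal/mol at M06-2X/def2-TZVP and 44.0 kcal/mol at ωB97M-V/def2-TZVP.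

Next the two ends of the path. The geometry's own level yields a reaction energy in electronic energy between the minima at the two ends of the path at B3LYP-D3(BJ)/def2-SVP in the gas phase that comes to 14.3 kcal/mol. Leaving out the correction term in the level's name, one finds a reaction energy in electronic energy between the minima at the two ends of the path at B3LYP/def2-SVP//B3LYP-D3(BJ)/def2-SVP in the gas phase that comes to 14.5 kcal/mol. The third level returns a reaction energy in electronic energy between the minima at the two ends of the path at M06-2X/def2-TZVP//B3LYP-D3(BJ)/def2-SVP in the gas phase that comes to 12.1 kcal/mol. The fourth has a reaction energy in electronic energy between the minima at the two ends of the path at ωB97M-V/def2-TZVP//B3LYP-D3(BJ)/def2-SVP in the gas phase that comes to 11.6 kcal/mol.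

Now the shifts in the climb against the geometry's own level, taken in the same order. In electronic energy in the gas phase, the change from B3LYP-D3(BJ)/def2-SVP to B3LYP/def2-SVP//B3LYP-D3(BJ)/def2-SVP moves the barrier, counted from the minimum at the reactant end of the path, by 0.6 kcal/mol, which counts as about the same. In electronic energy in the gas phase, the change from B3LYP-D3(BJ)/def2-SVP to M06-2X/def2-TZVP//B3LYP-D3(BJ)/def2-SVP raises the barrier, counted from the minimum at the reactant end of the path, by 2.9 kcal/mol. In electronic energy in the gas phase, the change from B3LYP-D3(BJ)/def2-SVP to ωB97M-V/def2-TZVP//B3LYP-D3(BJ)/def2-SVP raises the barrier, counted from the minimum at the reactant end of the path, by 1.3 kcal/mol.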